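`C/[CH:6]=[CH:4]\[CH:1]=[CH2:5].Clc1ccccc1[CH:2]=[O:3]`

C6 carries a methyl group and C5 is a bare methylene end of the diene. C2 is the aldehyde carbon and carries a benzene ring with a chlorine on the ring atom next to the point of attachment, and O3 is the carbonyl oxygen. The step as drawn is `C/[CH:6]=[CH:4]\[CH:1]=[CH2:5].Clc1ccccc1[CH:2]=[O:3]>>C[C@H:6]1[CH:4]=[CH:1][CH2:5][C@@H:2](c2ccccc2Cl)[O:3]1`. Two bonds form, C5-C2 and C6-O3, and a six-membered ring closes. C1-C4 rises to a double bond. C5-C1 drops to a single bond, C4-C6 drops to a single bond and C2-O3 drops to a single bond. As drawn, from left to right, this step is a hetero-Diels-Alder reaction of a diene with a heterodienophile.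

What might one foresee from these structures alone? The forecaster reasoned that a carbonyl would be a poor partner for this diene without a Lewis acid. It reasoned that the methyl group on C6 would make the reactive shape of the diene costly to reach. The ortho chlorine was thought to hinder approach to the carbonyl carbon. Each of these was expected to push the barrier upward. Turning two pi bonds into two sigma bonds should release energy, but the forecaster reasoned that the strong carbonyl pi bond and the lost conjugation with the aryl ring would shrink the gain. Release of the methyl group's inward position in the product was expected to help.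

How high, then, is the saddle point? What follows is electronic energy at ωB97M-V/def2-TZVP on geometries from B3LYP-D3(BJ)/def2-SVP in the gas phase, with each barrier counted from the separated molecules, wherever nothing else is named. The transition state computed for this step is the exo one; the endo one lies lower in energy. The calculation places it at a 28.5 kcal/mol barrier in electronic energy above the separated molecules at ωB97M-V/def2-TZVP//B3LYP-D3(BJ)/def2-SVP in the gas phase. The blind forecast of 30.0 kcal/mol for the barrier in electronic energy above the separated molecules at ωB97M-V/def2-TZVP//B3LYP-D3(BJ)/def2-SVP in the gas phase turned out 1.5 kcal/mol too high, which counts as a hit.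

Does that number change with the kind of energy? Zero-point energy is the vibrational energy that a molecule keeps even at absolute zero. With this term included, the saddle point stands at a 30.4 kcal/mol barrier in electronic energy with zero-point energy above the separated molecules at ωB97M-V/def2-TZVP//B3LYP-D3(BJ)/def2-SVP in the gas phase. Enthalpy comes next, with a 29.4 kcal/mol barrier in enthalpy above the separated molecules at ωB97M-V/def2-TZVP//B3LYP-D3(BJ)/def2-SVP in the gas phase. Free energy brings a 44.0 kcal/mol barrier in free energy (harmonic, 1 atm) above the separated molecules at ωB97M-V/def2-TZVP//B3LYP-D3(BJ)/def2-SVP in the gas phase. On the geometry's own footing, the barrier, counted from the separated molecules, rises by 15.5 kcal/mol when free energy (harmonic, 1 atm) takes the place of electronic energy at B3LYP-D3(BJ)/def2-SVP in the gas phase. Treating the low modes differently brings a 44.8 kcal/mol barrier in free energy (low modes after Grimme, 1 atm) above the separated molecules at ωB97M-V/def2-TZVP//B3LYP-D3(BJ)/def2-SVP in the gas phase. A change of standard state brings a 42.2 kcal/mol barrier in free energy (harmonic, 1 M) above the separated molecules at ωB97M-V/def2-TZVP//B3LYP-D3(BJ)/def2-SVP in the gas phase. Both changes at once bring a 42.9 kcal/mol barrier in free energy (low modes after Grimme, 1 M) above the separated molecules at ωB97M-V/def2-TZVP//B3LYP-D3(BJ)/def2-SVP in the gas phase.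

What happens when only the method changes? Keeping the structures of the saddle point and of the minima on both sides as B3LYP-D3(BJ)/def2-SVP gave them, the barrier in electronic energy above the separated molecules in the gas phase is 22.7 kcal/mol at B3LYP-D3(BJ)/def2-SVP, 32.3 kcal/mol at B3LYP/6-31G(d), 23.9 kcal/mol at PBE0-D3(BJ)/def2-TZVP, 26.9 kcal/mol at ωB97X-D/def2-SVP and 28.5 kcal/mol at ωB97M-V/def2-TZVP. Taken one at a time, going from B3LYP-D3(BJ)/def2-SVP to B3LYP/6-31G(d)//B3LYP-D3(BJ)/def2-SVP, in electronic energy in the gas phase, raises the barrier, counted from the separated molecules, by 9.6 kcal/mol. For the second comparison, going from B3LYP-D3(BJ)/def2-SVP to PBE0-D3(BJ)/def2-TZVP//B3LYP-D3(BJ)/def2-SVP, in electronic energy in the gas phase, raises the barrier, counted from the separated molecules, by 1.2 kcal/mol. In the third, going from B3LYP-D3(BJ)/def2-SVP to ωB97X-D/def2-SVP//B3LYP-D3(BJ)/def2-SVP, in electronic energy in the gas phase, raises the barrier, counted from the separated molecules, by 4.2 kcal/mol.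

Where does the step lead? The ring closure has a reaction energy that comes to -29.1 kcal/mol in electronic energy between the separate, relaxed molecules of the two sides at ωB97M-V/def2-TZVP//B3LYP-D3(BJ)/def2-SVP in the gas phase. The blind forecast of -18.0 kcal/mol for the reaction energy in electronic energy between the separate, relaxed molecules of the two sides at ωB97M-V/def2-TZVP//B3LYP-D3(BJ)/def2-SVP in the gas phase turned out 11.1 kcal/mol too high. The path shows a reaction energy that comes to -25.2 kcal/mol in electronic energy between the minima at the two ends of the path at ωB97M-V/def2-TZVP//B3LYP-D3(BJ)/def2-SVP in the gas phase. The geometry search shows a reaction energy that comes to -20.3 kcal/mol in electronic energy between the minima at the two ends of the path at B3LYP-D3(BJ)/def2-SVP in the gas phase.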